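`C[C:2]#[C:8]C.C1CCC([S:4][OH:1])C1`

Each of the two alkyne carbons, C2 and C8, carries one methyl group and nothing else. In the other partner, S4 carries a ring of five carbons and O1, and O1 carries H1. The reaction as drawn is `C[C:2]#[C:8]C.C1CCC([S:4][OH:1])C1>>C/[CH:2]=[C:8](\C)[S@:4](C1CCCC1)=[O:1]`. Two bonds form, C2-H1 and C8-S4, and O1-H1 breaks. C2-C8 is drawn triple on the left and double on the right, and S4-O1 goes from single to double. The hydrogen leaves O1 and lands on C2, while S4 takes C8, so both ends of the triple bond pick up a new partner. The two methyl groups stay where they are, and so does the ring on S4.

The step drawn here, read from left to right, is a syn addition of a sulfenic acid to an alkyne over five centres, giving the vinyl sulfoxide.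

The saddle point and the minima on both sides were optimised at B3LYP-D3(BJ)/def2-SVP, and every other level here is a single point on those geometries. A chemist planning this addition has three plain questions. How high is the saddle point above the two partners? How much energy does the step give off? And how far do those numbers differ from one level to the next?

Here the level is B3LYP-D3(BJ)/def2-SVP in the gas phase, energies are told in electronic energy and a barrier is measured from the separated molecules, save where something else is named. Start with the climb from the two partners: in the calculation, the barrier in electronic energy above the separated molecules in the gas phase, always with the saddle point and the minima on both sides as optimised at B3LYP-D3(BJ)/def2-SVP, comes to 10.6 kcal/mol at B3LYP-D3(BJ)/def2-SVP, 12.5 kcal/mol at B3LYP-D3(BJ)/def2-TZVP, 9.6 kcal/mol at PBE0-D3(BJ)/def2-TZVP, 16.9 kcal/mol at ωB97M-V/def2-TZVP, 15.5 kcal/mol at ωB97X-D/def2-SVP and 16.7 kcal/mol at ωB97X-D/def2-TZVP.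

Now the reaction energies, in the same order of levels. The geometry's own level gives a reaction energy of -24.9 kcal/mol in electronic energy between the separate, relaxed molecules of the two sides at B3LYP-D3(BJ)/def2-SVP in the gas phase. Next in line stands a reaction energy of -29.6 kcal/mol in electronic energy between the separate, relaxed molecules of the two sides at B3LYP-D3(BJ)/def2-TZVP//B3LYP-D3(BJ)/def2-SVP in the gas phase. The third entry is a reaction energy of -34.3 kcal/mol in electronic energy between the separate, relaxed molecules of the two sides at PBE0-D3(BJ)/def2-TZVP//B3LYP-D3(BJ)/def2-SVP in the gas phase. The step then shows a reaction energy of -28.5 kcal/mol in electronic energy between the separate, relaxed molecules of the two sides at ωB97M-V/def2-TZVP//B3LYP-D3(BJ)/def2-SVP in the gas phase. The last pair opens with a reaction energy of -24.0 kcal/mol in electronic energy between the separate, relaxed molecules of the two sides at ωB97X-D/def2-SVP//B3LYP-D3(BJ)/def2-SVP in the gas phase. It closes with a reaction energy of -29.9 kcal/mol in electronic energy between the separate, relaxed molecules of the two sides at ωB97X-D/def2-TZVP//B3LYP-D3(BJ)/def2-SVP in the gas phase.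

Back to the barrier, with each level now held against the one that found the geometry. Start with the same name on the other basis set: set against B3LYP-D3(BJ)/def2-SVP, B3LYP-D3(BJ)/def2-TZVP//B3LYP-D3(BJ)/def2-SVP raises the barrier, counted from the separated molecules, by 1.9 kcal/mol; both barriers are in electronic energy in the gas phase. Moving to a different name, set against B3LYP-D3(BJ)/def2-SVP, ωB97M-V/def2-TZVP//B3LYP-D3(BJ)/def2-SVP raises the barrier, counted from the separated molecules, by 6.3 kcal/mol; both barriers are in electronic energy in the gas phase. Two levels remain, one on each basis set. For the first of them, set against B3LYP-D3(BJ)/def2-SVP, ωB97X-D/def2-SVP//B3LYP-D3(BJ)/def2-SVP raises the barrier, counted from the separated molecules, by 4.9 kcal/mol; both barriers are in electronic energy in the gas phase. For the second, set against B3LYP-D3(BJ)/def2-SVP, ωB97X-D/def2-TZVP//B3LYP-D3(BJ)/def2-SVP raises the barrier, counted from the separated molecules, by 6.1 kcal/mol; both barriers are in electronic energy in the gas phase.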